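`CO[C:7]1=[CH:5][CH:8]=[CH:2][C@@H:3]1[SiH3:1]>>CO[C:7]1([SiH3:1])[CH:5]=[CH:8][CH:2]=[CH:3]1`

`CC(=O)OC[C:7]1=[CH:5][CH:8]=[CH:2][C@@H:3]1[SiH3:1]>>CC(=O)OC[C:7]1([SiH3:1])[CH:5]=[CH:8][CH:2]=[CH:3]1`

Taken from left to right as drawn, the one reaction is a [1,5]-sigmatropic shift of a silyl group around a cyclopentadiene ring and so is the other.

Single change between the two: the group on C7, a methoxy group in the methoxy member and an acetoxymethyl group in the acetoxymethyl member. The rest of the drawing reads alike in both members, so one account serves for the pair. Left-hand side: a cyclopentadiene ring with the silyl group on C3, a hydrogen on C3 as well, and the varied group on C7. Right-hand side: a cyclopentadiene ring with the silyl group and the varied group both on C7, which makes C7 a saturated ring carbon. The new bond is Si1-C7, and Si1-C3 is lost. In the ring, C5-C8 rises to a double bond, and so does C3-C2. C7-C5 drops to a single bond, and so does C8-C2. On both sides the varied group stands on C7, an atom whose bonds change. In the methoxy member its oxygen is the atom bonded to C7. In the acetoxymethyl member a methylene carbon is bonded to C7, and the ester oxygen is bonded to that methylene carbon.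

The structures of reactants and products were optimised once, at B3LYP-D3(BJ)/def2-SVP, and both levels use them; what is compared throughout is the electronic reaction energy in the gas phase; lower means further towards the negative; at 1.0 kcal/mol or less apart, two reaction energies are too close to call; right-hand side less left-hand side, taken between the reactant and the product, each at its lowest located minimum: that is either member's reaction energy.

At B3LYP/def2-SVP, 15.9 kcal/mol is computed as the reaction energy of the methoxy member, 4.3 kcal/mol as that of the acetoxymethyl member; the two differ by 11.6 kcal/mol, with the acetoxymethyl member the lower.

Taken at B3LYP-D3(BJ)/def2-SVP, the reaction energy is 14.8 kcal/mol in the methoxy member's case and 3.7 kcal/mol in the acetoxymethyl member's; the two differ by 11.1 kcal/mol, with the acetoxymethyl member the lower.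

The difference, the acetoxymethyl member's reaction energy less the methoxy member's, is what a formal exchange would cost or give: the acetoxymethyl member's reaction forwards together with the methoxy member's backwards.

From B3LYP/def2-SVP to B3LYP-D3(BJ)/def2-SVP, -1.1 kcal/mol is the shift of the methoxy member's reaction energy and -0.6 kcal/mol that of the acetoxymethyl member's; the difference between the two changes by 0.5 kcal/mol, from -11.6 kcal/mol to -11.1 kcal/mol.

For 132 pairs from 107 reactions of the class, the median sizes are 1.1 kcal/mol for the shift of a reaction energy and 0.5 kcal/mol for the change of a difference; in eight pairs out of ten the change stays at 0.9 kcal/mol or less; a lower member can be named at B3LYP/def2-SVP in 94 pairs: at B3LYP-D3(BJ)/def2-SVP the same member is lower in 90, the other in none, and the call is too close in 4; this pair is part of that count.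

In the case of one more pair from this class, the difference at B3LYP/def2-SVP is kept as the estimate at B3LYP-D3(BJ)/def2-SVP, with 0.9 kcal/mol either way covering eight cases out of ten; the lower member stays the lower in 90 of 94 pairs that can be ranked; one reaction energy alone shifts by 1.1 kcal/mol in the median, at least double the 0.5 kcal/mol of a difference; the counts compare one setting with the other and give no verdict on either level.

The rule, applied to this pair, misses by 0.5 kcal/mol, within the 0.9 kcal/mol allowed; and the acetoxymethyl member keeps the lower reaction energy from B3LYP/def2-SVP to B3LYP-D3(BJ)/def2-SVP.

How often such an estimate holds was counted on some computed cases of the class; for further cases it may hold less often.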